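`C[c:5]1[n:7][cH:2][cH:10][n:3][n:6]1.CS[C:4](C)=[CH2:11]>>CS[C@@:4]1(C)[C@:5]2(C)[N:7]=[CH:2][C@@H:10]([N:3]=[N:6]2)[CH2:11]1`

`C[c:5]1[n:7][cH:2][cH:10][n:3][n:6]1.C[C:4](C)=[CH2:11]>>C[C@:5]12[N:7]=[CH:2][C@H:10]([N:3]=[N:6]1)[CH2:11][C:4]2(C)C`

Read from left to right, both reactions drawn here are of one class: each is a Diels-Alder reaction of an azine with an alkene or allene.

Same in both the methylthio member and the methyl member: the azine, a six-membered ring of three nitrogens, N3, N6 and N7, and three carbons, C2, C5 and C10. N3 and N6 are neighbours, C5 sits between N6 and N7 and bears a methyl group, and C2 and C10 each carry a hydrogen. The alkene partner has a methylene end, C11, double-bonded to C4, and C4 bears one methyl group in either case. Reading the drawing, C5-C4 and C10-C11 are the two new bonds, so the alkene bridges the ring from C5 to C10. No bond is lost outright. C4-C11 drops to a single bond, and so do C5-N6, C5-N7, N3-C10 and C2-C10, while N6-N3 and N7-C2 each rise to a double bond. The one change is the other group on C4, an atom that gains a bond: the methylthio member has a methylthio group there, attached through sulfur, and the methyl member has a second methyl group. Each product is a bicycle with bridgeheads C5 and C10, joined by three two-atom bridges: N7-C2, N6-N3 and C4-C11.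

A gap is called only where it is larger than 1.0 kcal/mol; either member's barrier starts from the separated molecules; the geometries come from the gas phase for both media; all barriers here are electronic energies from one level, B3LYP-D3(BJ)/def2-SVP.

The methylthio member comes to a barrier of 17.4 kcal/mol in the gas phase, the methyl member to one of 18.7 kcal/mol: the methylthio member has the lower one, by 1.3 kcal/mol.

For the methylthio member the barrier in a conductor-like polarizable continuum model of acetonitrile is 18.0 kcal/mol, for the methyl member it is 18.5 kcal/mol; at 0.5 kcal/mol apart the two are too close to call.

With the change of medium the methylthio member's barrier moves by +0.6 kcal/mol and the methyl member's by -0.2 kcal/mol; the gap between the two, counted as the methyl member's barrier less the methylthio member's, changes from +1.3 kcal/mol to +0.5 kcal/mol, by 0.8 kcal/mol.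

With 406 pairs of 314 reactions of this class counted, barriers move by 1.1 kcal/mol in the median, gaps by 0.7 kcal/mol, each taken without its sign; in eight of ten pairs the gap moves by 1.4 kcal/mol at most; where the gap is called in the gas phase, in 254 pairs, the order holds in the conductor-like model of acetonitrile in 192, turns in 5 and is too close to call in 57; this pair is one of those counted.

When a further pair of the class is taken up, the gap in the conductor-like model of acetonitrile is usually found within 1.4 kcal/mol of the gap in the gas phase; the barriers themselves move somewhat further: 1.1 kcal/mol in the median against 0.7 kcal/mol, less than twice as far; these numbers leave aside how near the continuum model comes to the truth.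

This pair's own move of the gap, 0.8 kcal/mol, lies within the 1.4 kcal/mol of eight in ten; the order of the two is called in the gas phase and too close to call in the conductor-like model of acetonitrile.

How often such an estimate holds was counted on some computed cases of the class; for further cases it may hold less often.

On the same geometries the more reliable ωB97M-V/def2-TZVP gives gas-phase barriers of 24.4 kcal/mol for the methylthio member and 23.1 kcal/mol for the methyl member. By those values the methyl member has the lower barrier, the reverse of the order found above. In acetonitrile, by the same solvent shifts as above, they become 25.0 kcal/mol for the methylthio member and 22.9 kcal/mol for the methyl member, so there the methyl member has the lower barrier.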